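In `C(c1ccoc1C)(N/N=C\c1[c:8]([O-:1])c(ccc1)C)=O.c1([CH2:2][Br:3])ccc(F)cc1>>Cc1occc1C(=O)N/N=C\c1[c:8]([O:1][CH2:2]c2ccc(cc2)F)c(ccc1)C.[Br-:3]`, the bond O1-C2 forms and the bond C2-Br3 breaks. The change drawn is a halide displacement at carbon by an aryloxide.

In the substrate, O1 carries the formal negative charge and is bonded to C8, a carbon of a benzene ring. Both ring positions next to C8 are substituted. One bears a methyl group; the other bears a side chain that runs through a carbon-nitrogen double bond and a nitrogen-nitrogen single bond to an amide carbonyl group on a furan ring, and that furan ring carries a methyl group of its own. In the fluorobenzyl bromide, C2 is a methylene carbon bonded to Br3 and to a benzene ring, with fluorine at the ring position opposite C2. On the product side, O1 is an ether oxygen between C8 and C2, and the formal negative charge stands on Br3.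

Three questions are open. How long are the two reacting bonds at the saddle point, and what bond orders do they have there? Does charge pass between the partners? What is the barrier?

For comparison with the saddle point, the computation gives C2-Br3 measuring 1.98 Å in the path's first minimum and O1-C2 at 1.44 Å at the path's product end. The saddle point itself has lengths of 2.06 Å for O1-C2 and 2.48 Å for C2-Br3 at the transition state. Here, GFN2-xTB supplied both the charges and the Wiberg bond orders. Around C2 the computed structure shows O1-C2 with a bond order of 0.29 at the saddle point and C2-Br3 with a bond order of 0.46. The bond C8-O1 is drawn single on both sides of the arrow, so the drawing leaves its bond order open. The calculation returns C8-O1 with a bond order of 1.32.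

And the charge on each partner? The substrate has given up charge at the transition state, and the fluorobenzyl bromide has taken up charge at the saddle point.

The energy comes next, and the zero is the complex of both partners, with gas-phase electronic energy, unless said otherwise. The neural network potential OrbMol v2 produced both geometries and energies. In the calculation the step has a 16.8 kcal/mol barrier. A single initial conformer stands behind the barrier. The potential aims to copy ωB97M-V in def2-TZVPD.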